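A forecaster working from structures alone had the two reactants, the product, the bonds that change, the level of theory, the medium and the questions put to it. It could see no energy, no distance and no charge from the calculation. The step as drawn is `[CH2:1]=[S+:7][O-:8].C/[CH:5]=[CH:3]\c1ccncc1>>C[C@@H:5]1[O:8][S:7][CH2:1][C@@H:3]1c1ccncc1`. As drawn, from left to right, this step is a 1,3-dipolar cycloaddition of a sulfine (a thiocarbonyl oxide) to an alkene. Partner A is `[CH2:1]=[S+:7][O-:8]`, which bears C1, S7 and O8, and partner B is `C/[CH:5]=[CH:3]\c1ccncc1`, which bears C3 and C5.

In partner A, C1 carries two hydrogens and is doubly bonded to S7, and S7 carries the terminal oxygen O8. The drawing places a positive formal charge on S7 and a negative one on O8. In partner B, the double bond joins C3 and C5. C3 bears the pyridine ring, C5 bears a methyl group, and the two substituents stand cis across the double bond. Two bonds form, C1-C3 and O8-C5. C3-C5 drops to a single bond, and C1-S7 drops to a single bond as well. The product is a five-membered ring made of C1, C3, C5, O8 and S7.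

The forecaster reasoned that C1 would be the soft, nucleophilic end of the dipole and that O8 would be a harder and less willing partner. It concluded that C1-C3 would be shorter than O8-C5 at the transition state. The forecaster pictured both bonds as still beyond their final lengths there. The saddle point was expected to be central, roughly midway between the separated reactants and the ring product. For the energy, the forecaster thought that a cis-disubstituted alkene would pay a higher distortion penalty than a terminal one and that sulfines would be weak dipoles toward simple alkenes. It expected the pyridyl group on C3 to trim that penalty a little. From these points the forecaster inferred a figure for the barrier.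

The geometry of the saddle point comes next. The optimised structure has a C1-C3 distance of 2.23 Å at the transition state. The forecast of 2.25 Å for C1-C3 is 0.02 Å longer than the calculated value and counts as a hit. At the oxygen end the same structure has an O8-C5 distance of 2.14 Å. The forecast of 2.35 Å for O8-C5 is 0.21 Å longer than the calculated value. The blind forecast that C1-C3 would be shorter than O8-C5 at the transition state does not hold. The path ends with a C1-C3 distance of 1.54 Å at the product end of the path and an O8-C5 distance of 1.42 Å.

Distances alone leave open how much bonding has developed, and the electronic structure speaks to that. Charges are IAO charges and bond orders are Wiberg bond orders in the IAO basis, at B3LYP-D3(BJ)/def2-SVP. The forming bonds appear as C1-C3 with a bond order of 0.37 at the transition state and O8-C5 with a bond order of 0.33. The remaining bonds of the ring appear as C1-S7 with a bond order of 1.37, C3-C5 with a bond order of 1.43 and S7-O8 with a bond order of 1.13. Along the path the bonds change in one stage, and C1-C3 and O8-C5 are about equally far along at the transition state. C1-C3 has made 37% of its change in bond order at the transition state, and O8-C5 has made 35% of its change in bond order. The two forming bonds have made 36% of their change in bond order on average. The blind forecast that the transition state would be central does not hold: the saddle point is early.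

The separate partners offer a view of their frontier orbitals. Partner A has the HOMO of partner A at -7.3 eV at B3LYP-D3(BJ)/def2-SVP and the LUMO of partner A at -2.3 eV at B3LYP-D3(BJ)/def2-SVP. Partner B has the HOMO of partner B at -6.7 eV at B3LYP-D3(BJ)/def2-SVP and the LUMO of partner B at -1.4 eV at B3LYP-D3(BJ)/def2-SVP. Across the pair, the gap from the HOMO of partner A to the LUMO of partner B at B3LYP-D3(BJ)/def2-SVP, 5.9 eV, is larger than the gap from the HOMO of partner B to the LUMO of partner A at B3LYP-D3(BJ)/def2-SVP, 4.4 eV. In the charges, partner B has given up 0.09 e of charge at the transition state, and partner A has taken up 0.09 e of charge at the transition state.

The energies remain. The level is ωB97M-V/def2-TZVP//B3LYP-D3(BJ)/def2-SVP in the gas phase and the energies are given in electronic energy with zero-point energy, unless something else is named; a barrier is counted from the separated molecules. The ring closure as a whole has a reaction energy in electronic energy with zero-point energy between the separate, relaxed molecules of the two sides at ωB97M-V/def2-TZVP//B3LYP-D3(BJ)/def2-SVP in the gas phase that comes to -33.3 kcal/mol. The saddle point itself can be split into the cost of bending each partner and the attraction between them. The 14.4 kcal/mol of electronic energy to distort partner A, the 8.2 kcal/mol of electronic energy to distort partner B and the electronic interaction energy of -14.0 kcal/mol between them add up to the barrier of 8.6 kcal/mol in electronic energy above the separated molecules at B3LYP-D3(BJ)/def2-SVP in the gas phase. Between the two partners, the electronic distortion energy of partner B at B3LYP-D3(BJ)/def2-SVP in the gas phase, 8.2 kcal/mol, is smaller than that of partner A, 14.4 kcal/mol. For the step as a whole the calculation arrives at a 21.2 kcal/mol barrier in electronic energy with zero-point energy above the separated molecules at ωB97M-V/def2-TZVP//B3LYP-D3(BJ)/def2-SVP in the gas phase. The blind forecast of 23.0 kcal/mol for the barrier in electronic energy with zero-point energy above the separated molecules at ωB97M-V/def2-TZVP//B3LYP-D3(BJ)/def2-SVP in the gas phase lies 1.8 kcal/mol over the calculated value and counts as a hit.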